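Notes to self on the nitrile oxide plus nitroalkene fork. Start with what the drawings show. The dipole is `Cl[C:4]#[N+:8][O-:3]`: a chlorine sits on C4, C4 is triply bonded to N8, and N8 carries the formal positive charge next to the formally negative O3. The alkene is `CC(C)(C)/[CH:2]=[CH:7]/[N+](=O)[O-]`: a trans double bond whose C2 bears the tert-butyl group and whose C7 bears the nitro group. The two ends of the dipole that can bond are C4 and O3, and the alkene offers C2 and C7, so there are two ways to pair them up.

In the nitro-bearing carbon at carbon path, C4-C7 forms and O3-C2 forms, giving `CC(C)(C)[C@H:2]1[O:3][N:8]=[C:4](Cl)[C@@H:7]1[N+](=O)[O-]`. In the nitro-bearing carbon at oxygen path, C4-C2 forms and O3-C7 forms, giving `CC(C)(C)[C@@H:2]1[C:4](Cl)=[N:8][O:3][C@H:7]1[N+](=O)[O-]`. Either way the product is a five-membered ring holding one oxygen and one nitrogen, with the chlorine still on C4. The difference is only which alkene carbon ends up next to the ring oxygen.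

What would one say from the structures alone? The forecaster reasoned that the main interaction should run from the filled orbital of the dipole to the empty orbital of the alkene. The forecaster pictured the large lobe of that empty orbital on C2, and it thought the oxygen end would dominate the filled orbital of the dipole. Pairing large lobe with large lobe would put O3 on C2 and C4 on C7. The forecaster argued that size would point the same way: a small oxygen atom should approach the carbon with the tert-butyl group at a smaller price than the chlorine-bearing C4 would. The forecaster expected that the nitro-bearing carbon at carbon path would have the lower barrier, with both effects expected to push in one direction.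

Convention for everything below: barriers are counted from the separated molecules; unless something else is named they are given in electronic energy, in the gas phase, at ωB97M-V/def2-TZVP//B3LYP-D3(BJ)/def2-SVP. On the ordering of the two paths, the blind forecast that the nitro-bearing carbon at carbon path would have the lower barrier holds: the barrier in electronic energy above the separated molecules at ωB97M-V/def2-TZVP//B3LYP-D3(BJ)/def2-SVP in the gas phase on the nitro-bearing carbon at oxygen path, 10.2 kcal/mol, is higher than that on the nitro-bearing carbon at carbon path, 7.8 kcal/mol. As for the size of the separation, the blind forecast of 3.0 kcal/mol for the gap by which the nitro-bearing carbon at carbon path would lie below the other, both barriers taken in electronic energy above the separated molecules at ωB97M-V/def2-TZVP//B3LYP-D3(BJ)/def2-SVP in the gas phase, came out 0.6 kcal/mol too large, which counts as a hit.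

Now the saddle points themselves. In each, the reacting atoms form a ring of five atoms. The optimised structure has lengths of 2.28 Å for C4-C7 and 2.33 Å for O3-C2 at the transition state of the nitro-bearing carbon at carbon path. Its rival shows lengths of 2.23 Å for C4-C2 and 2.34 Å for O3-C7 at the transition state of the nitro-bearing carbon at oxygen path. For the words on progress and charge that come next, the charges are IAO charges and the bond orders are of Wiberg's kind, in the IAO basis, at B3LYP-D3(BJ)/def2-SVP. On position along the path, the transition state is early in both paths. For the two new bonds of one path there is a definite statement: C4-C7 and O3-C2 are about equally far along at the transition state of the nitro-bearing carbon at carbon path.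

Next question: where does the charge sit on the dipole ends in the two saddle points? At the carbon end, the charge on C4 at the transition state of the nitro-bearing carbon at carbon path, -0.05 e, and that at the transition state of the nitro-bearing carbon at oxygen path, -0.06 e, are about the same. At the oxygen end, the charge on O3 at the transition state of the nitro-bearing carbon at carbon path, -0.31 e, is more negative than that at the transition state of the nitro-bearing carbon at oxygen path, -0.27 e.

What about the product side? There, the reaction energy in electronic energy between the separate, relaxed molecules of the two sides at ωB97M-V/def2-TZVP//B3LYP-D3(BJ)/def2-SVP in the gas phase on the nitro-bearing carbon at carbon path, -58.3 kcal/mol, and that on the nitro-bearing carbon at oxygen path, -59.0 kcal/mol, are about the same.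

A check at the level of the geometries: the barrier in electronic energy above the separated molecules at B3LYP-D3(BJ)/def2-SVP in the gas phase on the nitro-bearing carbon at oxygen path, 4.7 kcal/mol, is higher than that on the nitro-bearing carbon at carbon path, 2.9 kcal/mol.

Bottom line to remember for the fork: the barrier in electronic energy above the separated molecules at ωB97M-V/def2-TZVP//B3LYP-D3(BJ)/def2-SVP in the gas phase of the nitro-bearing carbon at oxygen path lies 2.4 kcal/mol above that of the nitro-bearing carbon at carbon path, and the nitro-bearing carbon at carbon path is favoured over the nitro-bearing carbon at oxygen path, of the paths computed.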